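`O=C1CC[N+:1](=[CH2:8])[N-:3]1.Fc1cccc([C:5]#[CH:6])c1`

I start with the drawing. In the ring partner, N1 carries the positive charge and a double bond to the methylene carbon C8. N3 carries the negative charge and sits next to the ring carbonyl. In the alkyne, C5 bears the fluorophenyl group and C6 bears a hydrogen. The step as drawn is `O=C1CC[N+:1](=[CH2:8])[N-:3]1.Fc1cccc([C:5]#[CH:6])c1>>O=C1CC[N:1]2[CH2:8][C:5](c3cccc(F)c3)=[CH:6][N:3]12`. As drawn, from left to right, this step is a 1,3-dipolar cycloaddition of an azomethine imine to an alkyne. Two bonds form: C8-C5 and N3-C6. C8-N1 drops to a single bond. C5-C6 drops to a double bond. The drawn product holds two five-membered rings.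

Now I turn to the one saddle point of this step. How high is its barrier? Which kind of energy am I quoting? From which zero am I counting? I fix my convention now: here the level is ωB97M-V/def2-TZVP//B3LYP-D3(BJ)/def2-SVP in the gas phase, energies are told in electronic energy and a barrier is measured from the separated molecules, save where something else is named.

I begin with the bare electronic energy. The calculation gives a barrier of 10.0 kcal/mol at ωB97M-V/def2-TZVP//B3LYP-D3(BJ)/def2-SVP in the gas phase, in electronic energy, above the separated molecules.

What does zero-point energy do? I write down a barrier of 11.1 kcal/mol at ωB97M-V/def2-TZVP//B3LYP-D3(BJ)/def2-SVP in the gas phase, in electronic energy with zero-point energy, above the separated molecules. Going from electronic energy to electronic energy with zero-point energy at B3LYP-D3(BJ)/def2-SVP in the gas phase raises the barrier, counted from the separated molecules, by 1.1 kcal/mol.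

Enthalpy is my next stop. I get a barrier of 10.7 kcal/mol at ωB97M-V/def2-TZVP//B3LYP-D3(BJ)/def2-SVP in the gas phase, in enthalpy, above the separated molecules. Going from electronic energy to enthalpy at B3LYP-D3(BJ)/def2-SVP in the gas phase moves the barrier, counted from the separated molecules, by 0.7 kcal/mol: the two values count as about the same.

What about free energy? I record a barrier of 23.4 kcal/mol at ωB97M-V/def2-TZVP//B3LYP-D3(BJ)/def2-SVP in the gas phase, in free energy (harmonic, 1 atm), above the separated molecules. Going from electronic energy to free energy (harmonic, 1 atm) at B3LYP-D3(BJ)/def2-SVP in the gas phase raises the barrier, counted from the separated molecules, by 13.4 kcal/mol.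

Now I take up the low modes. My entry here is a barrier of 24.6 kcal/mol at ωB97M-V/def2-TZVP//B3LYP-D3(BJ)/def2-SVP in the gas phase, in free energy (low modes after Grimme, 1 atm), above the separated molecules.

One choice remains. For dissolved molecules, the standard state of a free energy is the reference concentration to which that free energy is referred. I switch to it now. With harmonic modes I have a barrier of 21.5 kcal/mol at ωB97M-V/def2-TZVP//B3LYP-D3(BJ)/def2-SVP in the gas phase, in free energy (harmonic, 1 M), above the separated molecules. With the low modes after Grimme I have a barrier of 22.7 kcal/mol at ωB97M-V/def2-TZVP//B3LYP-D3(BJ)/def2-SVP in the gas phase, in free energy (low modes after Grimme, 1 M), above the separated molecules.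

Next I move the zero. Up to now I have counted from the separated molecules. The other starting point is the complex of the two partners. From there I have a barrier of 17.3 kcal/mol at ωB97M-V/def2-TZVP//B3LYP-D3(BJ)/def2-SVP in the gas phase, in electronic energy, above the complex of the two partners. I repeat the count in free energy and note a barrier of 18.4 kcal/mol at ωB97M-V/def2-TZVP//B3LYP-D3(BJ)/def2-SVP in the gas phase, in free energy (low modes after Grimme, 1 M), above the complex of the two partners. Counted from the complex of the two partners the barrier in electronic energy at B3LYP-D3(BJ)/def2-SVP in the gas phase is 9.1 kcal/mol higher than counted from the separated molecules. Keep basis-set superposition in mind: with a double-zeta basis, partners that sit close use each other's basis functions, so the complex and the saddle point both come out a few kcal/mol too low relative to the separated molecules.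

Where does the step lead? I note a reaction energy of -53.6 kcal/mol at B3LYP-D3(BJ)/def2-SVP in the gas phase, in electronic energy, between the minima at the two ends of the path. The step shows a reaction energy of -52.4 kcal/mol at ωB97M-V/def2-TZVP//B3LYP-D3(BJ)/def2-SVP in the gas phase, in electronic energy, between the minima at the two ends of the path.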